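`CC(C)(C)O[C:8]1=[C:10](C)[O:2][C:9](=[O:5])[C:6]1=[O:1]`

Reading the ring as drawn, a tert-butoxy group sits on C8 and a methyl group on C10, with a double bond between those two carbons: `CC(C)(C)O[C:8]1=[C:10](C)[O:2][C:9](=[O:5])[C:6]1=[O:1]>>CC(C)(C)O[C:8]([C:10](C)=[O:2])=[C:6]=[O:1].[C-:9]#[O+:5]`. C9 carries the carbonyl oxygen O5 and stands between the ring oxygen O2 and C6, which carries the second carbonyl oxygen O1. Two bonds break, O2-C9 and C9-C6, and C9 leaves with O5 as carbon monoxide. C6 ends as the middle carbon of the ketene, and O2 ends as the carbonyl oxygen of the acetyl group on C8.

The step drawn here, read from left to right, is a loss of carbon monoxide from a furan-2,3-dione to an alpha-oxoketene.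

The forecaster reasoned that the lone pair on O2 could feed a smooth shift of electrons around the ring. It thought the tert-butoxy group should help the new ketene carbon by donation. The forecaster judged the two adjacent carbonyls to be electron-poor, and it concluded that the reactant should enjoy no special stabilisation. For the balance of the step, the forecaster reasoned that two broken sigma bonds would be repaid by the strong triple bond of carbon monoxide and a cumulated double bond. It thought ketenes somewhat unstable, and it expected the electronic energy to end uphill.

Energies are given in electronic energy at ωB97M-V/def2-TZVP//B3LYP-D3(BJ)/def2-SVP in the gas phase, unless something else is named, and a barrier is counted from the reactant at its lowest located minimum. The calculation finds a 32.8 kcal/mol barrier in electronic energy above the reactant at its lowest located minimum at ωB97M-V/def2-TZVP//B3LYP-D3(BJ)/def2-SVP in the gas phase. The blind forecast of 33.0 kcal/mol for the barrier in electronic energy above the reactant at its lowest located minimum at ωB97M-V/def2-TZVP//B3LYP-D3(BJ)/def2-SVP in the gas phase came out 0.2 kcal/mol too high, which counts as a hit.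

Zero-point energy is the vibrational energy that a molecule keeps even in its lowest state. Its correction leaves a 29.7 kcal/mol barrier in electronic energy with zero-point energy above the reactant at its lowest located minimum at ωB97M-V/def2-TZVP//B3LYP-D3(BJ)/def2-SVP in the gas phase. Enthalpy comes next, with a 30.5 kcal/mol barrier in enthalpy above the reactant at its lowest located minimum at ωB97M-V/def2-TZVP//B3LYP-D3(BJ)/def2-SVP in the gas phase. The harmonic treatment of free energy brings a 28.3 kcal/mol barrier in free energy (harmonic, 1 atm) above the reactant at its lowest located minimum at ωB97M-V/def2-TZVP//B3LYP-D3(BJ)/def2-SVP in the gas phase. Going from electronic energy to free energy (harmonic, 1 atm) at B3LYP-D3(BJ)/def2-SVP in the gas phase lowers the barrier, counted from the reactant at its lowest located minimum, by 4.5 kcal/mol. Treating the low modes after Grimme brings a 28.7 kcal/mol barrier in free energy (low modes after Grimme, 1 atm) above the reactant at its lowest located minimum at ωB97M-V/def2-TZVP//B3LYP-D3(BJ)/def2-SVP in the gas phase. For the other standard state, the harmonic treatment gives a 28.3 kcal/mol barrier in free energy (harmonic, 1 M) above the reactant at its lowest located minimum at ωB97M-V/def2-TZVP//B3LYP-D3(BJ)/def2-SVP in the gas phase, and the Grimme treatment gives a 28.7 kcal/mol barrier in free energy (low modes after Grimme, 1 M) above the reactant at its lowest located minimum at ωB97M-V/def2-TZVP//B3LYP-D3(BJ)/def2-SVP in the gas phase.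

The count can also start from the end of the path itself, and that start gives a 32.8 kcal/mol barrier in electronic energy above the minimum at the reactant end of the path at ωB97M-V/def2-TZVP//B3LYP-D3(BJ)/def2-SVP in the gas phase.

The path closes with a reaction energy of 17.6 kcal/mol in electronic energy between the minima at the two ends of the path at ωB97M-V/def2-TZVP//B3LYP-D3(BJ)/def2-SVP in the gas phase. The path also shows a reaction energy of 24.8 kcal/mol in electronic energy between the minima at the two ends of the path at B3LYP-D3(BJ)/def2-SVP in the gas phase. The separated products show a reaction energy of 20.3 kcal/mol in electronic energy between the separate, relaxed molecules of the two sides at ωB97M-V/def2-TZVP//B3LYP-D3(BJ)/def2-SVP in the gas phase. The blind forecast of 6.0 kcal/mol for the reaction energy in electronic energy between the separate, relaxed molecules of the two sides at ωB97M-V/def2-TZVP//B3LYP-D3(BJ)/def2-SVP in the gas phase came out 14.3 kcal/mol too low.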